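What does this ring do on its way to the products, and how high is the barrier: one number, or several?

Start with the groups around the ring in the reaction as drawn: `N#Cc1ccc(-c2cccc([C:1]3=[CH:4][C:10](=[O:5])[C:2](=[O:9])[O:3]3)c2)cc1>>N#Cc1ccc(-c2cccc([C:1]([CH:4]=[C:10]=[O:5])=[O:3])c2)cc1.[C-:2]#[O+:9]`. C1 carries an aryl group, a benzene ring that bears, meta to C1, a second benzene ring with a cyano group para to the link between the two. C1 is also bonded to O3 and, by a double bond, to C4, and C4 holds the one hydrogen of the ring. C4 is bonded to C10, a carbonyl carbon with O5 on it. C10 is bonded to C2, a second carbonyl carbon, with O9 on it. C2 closes the ring to O3, so the ring has five members: four carbons and one oxygen.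

Now read the right-hand side. One product is carbon monoxide, `[C-:2]#[O+:9]`, and its two atoms are C2 and O9. C2 has three neighbours as drawn, O3, C10 and O9, and only O9 stays with it. So O3-C2 breaks and C2-C10 breaks, in the same step, and the ring is open. The other product is the chain `N#Cc1ccc(-c2cccc([C:1](=[O:3])[CH:4]=[C:10]=[O:5])c2)cc1`. In it, O3 is a ketone oxygen on C1, right beside the aryl group. C4 still bears its hydrogen, and C10 keeps O5 and forms the ketene end of the chain. No new bond joins two atoms that were apart as drawn: the step breaks the ring and shifts double bonds along what remains.

How high is the pass for this change?

Each number in a solvent rests on single points at the gas-phase geometries, in electronic energy at B3LYP-D3(BJ)/def2-SVP, and is set against the gas phase; the barrier is counted from the minimum at the reactant end of the path; up to 0.5 kcal/mol counts as about the same. For this loss of carbon monoxide the calculation finds a barrier of 28.0 kcal/mol in the gas phase. In acetonitrile the conductor-like model raises the barrier by 3.6 kcal/mol and SMD raises it by 4.8 kcal/mol. In toluene the conductor-like model raises the barrier by 1.9 kcal/mol and SMD raises it by 3.0 kcal/mol. Of the two solvents in the conductor-like model, acetonitrile gives the higher barrier, by 1.7 kcal/mol. By charge is meant the IAO charge. The labelled atoms are C1, C4, C10, C2 and O3 of the ring as drawn, with O5 on C10 and O9 on C2: O3-C2 breaks, C2-C10 breaks, O3-C1 rises to a double bond, C10-C4 rises to a double bond, C4-C1 drops to a single bond, C2-O9 becomes the triple bond of carbon monoxide, and C10-O5 is drawn double on both sides. The labelled atoms bear about as much charge, whatever its sign, at the transition state as at the reactant end of the path. In every 100 steps computed alike whose labelled atoms bear about as much charge, signs aside, at the transition state, acetonitrile in the conductor-like model lowers the barrier in 46, raises it in 18 and leaves it about the same in 36: this step belongs to the 18 with the higher barrier; in SMD acetonitrile raises this step's barrier.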